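Start with the groups beside the metal, and your question about what this step does will largely answer itself: `[Rh+2:1]<-1<-2<-3<-4(<-[n:6]5c(cccc5-c5occc5)-c5ccnc[cH:5]5)([O:3]C(=[O:4])C)<-[c]5([c]1([c-]4(C)[c]3(C)[c]25C)C)C>>[Rh+2:1]1<-2<-3<-4<-5(<-[n:6]6c(-c7[c:5]1cncc7)cccc6-c1occc1)(<-[c-]1([c]5(C)[c]2([c]3([c]41C)C)C)C)<-[O:3]=C([OH:4])C`. At the start Rh1 holds pentamethylcyclopentadienyl and acetate. N6 also holds the metal; it sits in a six-membered ring that bears a furan ring on one flank and, on the other, a second six-membered ring with one nitrogen, and that second ring carries C5 with its H5. As drawn, the step is a metalation of an aromatic carbon by rhodium, with the proton passed to a bound carboxylate. By the drawing, Rh1-C5 and H5-O4 form, and C5-H5 breaks. The new bond completes a five-membered ring made of Rh1, N6, C5 and two carbons between them, and the acetate becomes acetic acid, still resting on Rh1 through O3. The ring of five carbons with its methyl groups stays on the metal from start to end, and the furan ring stays a bystander. Behind the structures and energies stands the neural network potential OrbMol v2. What does the drawing leave open? Mostly distances and timing.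

How near does C5 lie before anything moves? At the start C5 touches Rh1, although the drawing gives no bond. How far does it then travel? Rh1-C5 is 2.61 Å at the outset, 2.21 Å at the top and 2.01 Å at the finish. And when does the hydrogen leave C5? C5-H5 runs from 1.09 Å at the outset to 1.30 Å at the top. Where does it end up on the acetate side? H5-O4 moves from 1.33 Å at the top to 0.98 Å at the finish. Does the acetate let go of the metal along the way? Rh1-O3 goes from 2.05 Å at the outset to 2.10 Å at the top and to 2.17 Å at the finish. Does H5 travel in a line between its two partners? The angle C5-H5-O4 is 171° at the top. What angles does the metal hold around C5? The angle O3-Rh1-C5 is 94° at the top, and the angle N6-Rh1-C5 runs from 76° at the top to 78° at the finish.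

Now turn to the energies. OrbMol v2 approximates ωB97M-V/def2-TZVPD; a small network trained at that level on similar steps corrected the electronic energies. The start is the form with one arm of the carboxylate free, and the cost of getting there from the chelate is left out. Zero-point energy is not part of the electronic energies, and a hydrogen moves in this step. The scale is gas-phase electronic energy, from the first minimum. What does the climb cost? The step asks for a barrier that comes to 7.9 kcal/mol. The barrier belongs to one starting conformer. Counted from the start, the final form is 9.7 kcal/mol lower. The acid form then sits behind a return barrier of 17.6 kcal/mol. The whole is a cation with one charge, computed without a counterion. Just this one step of the cycle was calculated.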